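`c1cncc([C:4](c2cccnc2)=[O+:6][O-:2])c1.[OH2:5]`

Two pyridine rings sit on the reacting carbon C4 in `c1cncc([C:4](c2cccnc2)=[O+:6][O-:2])c1.[OH2:5]>>c1cncc([C:4](c2cccnc2)([O:6][OH:2])[OH:5])c1`. Each ring is six-membered, holds one nitrogen, and is joined to C4 through a ring carbon that stands one carbon away from that nitrogen. The third neighbour of C4 is O6, held by a double bond. O6 bears a formal positive charge and is bonded to the terminal oxygen O2, which bears a formal negative charge.

The step drawn here, read from left to right, is an addition of the O-H bond of a single water or alcohol molecule across a carbonyl oxide, computed in the gas phase.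

Which molecules stand on each side? On the left are the carbonyl oxide `[O-][O+]=C(c1cccnc1)c1cccnc1` and water, `[OH2:5]`. The oxygen of water is O5, and H5 is the hydrogen that reacts; its second hydrogen carries no label. On the right stands one molecule, `OOC(O)(c1cccnc1)c1cccnc1`.

Which bonds are new, and which are gone? Two bonds form, C4-O5 and O2-H5. One bond breaks, O5-H5, as H5 passes from O5 to O2. C4-O6 drops to a single bond.

What stands at the reacting atoms on the product side? C4 carries four single bonds: two to ring carbons, one to O5 and one to O6. O5 is the oxygen of a hydroxyl group. O6 and O2 make up a hydroperoxy group that ends in H5, and neither oxygen bears a formal charge.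

By reaction energy is meant the difference between the separate, relaxed molecules of the two sides; the comparison is of electronic energies in the gas phase; both levels are run on one set of geometries, from B3LYP-D3(BJ)/def2-SVP. This step's reaction energy is -43.2 kcal/mol at M06-2X/def2-TZVP and -42.8 kcal/mol at ωB97M-V/def2-TZVP; the shift is +0.4 kcal/mol. For this class (95 counted steps), the median shift is +1.6 kcal/mol and eight of ten fall between +0.5 kcal/mol and +2.2 kcal/mol; among those counted, this step lies under that span. For a further step of this class, add 1.6 kcal/mol to its reaction energy at M06-2X/def2-TZVP to estimate the one at ωB97M-V/def2-TZVP; 1.1 kcal/mol is the margin, that span's farthest reach from its median; that margin is on the change of level alone. Worked on this step, -43.2 kcal/mol plus 1.6 kcal/mol makes -41.6 kcal/mol; at ωB97M-V/def2-TZVP the calculation gives -42.8 kcal/mol; the difference, 1.2 kcal/mol, is outside the margin.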